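Start with the drawing. The diene `[CH2:8]=[CH:4][C:1](=[CH2:3])OC` carries a methoxy group on C1, and the diene `C=CC(=C)C` carries a methyl group in the same place. Both meet the same imine, `CC/[CH:9]=[N:7]/C`, which has an ethyl group on C9 and a methyl group on N7. For the methoxy member, the reaction as drawn is `CO[C:1]([CH:4]=[CH2:8])=[CH2:3].CC/[CH:9]=[N:7]/C>>CC[C@H:9]1[CH2:8][CH:4]=[C:1](OC)[CH2:3][N:7]1C`. Two bonds form, C8-C9 and C3-N7, and they close a ring of six atoms: N7, C3, C1, C4, C8 and C9. C1-C3 drops to a single bond, C8-C4 drops to a single bond, C9-N7 drops to a single bond, and C4-C1 rises to a double bond. C1 takes on no new neighbour. The changed group therefore sits next to C3, an atom that gains a bond, and two atoms along from C8.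

From the structures, the forecaster pictured the diene giving electrons into the empty orbital of the imine. It reasoned that the oxygen lone pair of the methoxy group would push electron density onto C3 and C8, but it was mistaken about C8, since resonance carries that density only to C3. The forecaster reasoned that a methyl group would help only slightly. It assumed that the difference between the two would be almost entirely electronic. It expected the methoxy member to have the lower barrier, and it guessed a definite size for the gap.

The level is ωB97M-V/def2-TZVP//B3LYP-D3(BJ)/def2-SVP in the gas phase, the energies are given in electronic energy and a barrier is counted from the separated molecules, unless something else is named. The blind forecast that the methoxy member would have the lower barrier does not hold: the barrier in electronic energy above the separated molecules at ωB97M-V/def2-TZVP//B3LYP-D3(BJ)/def2-SVP in the gas phase for the methyl member, 29.2 kcal/mol, is lower than that for the methoxy member, 32.6 kcal/mol. On the size of the gap, the blind forecast of 4.0 kcal/mol for the gap by which the methoxy member would lie below the other, both barriers taken in electronic energy above the separated molecules at ωB97M-V/def2-TZVP//B3LYP-D3(BJ)/def2-SVP in the gas phase, came out 7.4 kcal/mol too large. Going from the methyl group to the methoxy group on C1, in the calculation the barrier in electronic energy above the separated molecules at ωB97M-V/def2-TZVP//B3LYP-D3(BJ)/def2-SVP in the gas phase of the methoxy member lies 3.4 kcal/mol above that of the methyl member.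

Now the two transition states, each with a ring of six reacting atoms and an endo shape. By bond order is meant the Wiberg bond order in the IAO basis, by charge the IAO charge, at B3LYP-D3(BJ)/def2-SVP. C3 stands next to C1, and C3-N7 is the bond to look at now. The two members are about the same in the C3-N7 distance, the charge on C8, the charge on C9 and the charge on N7, all at the transition state. C8 is the other end of the diene, and for its new bond, C8-C9 at the transition state of the methoxy member, 2.11 Å, is shorter than that bond at the transition state of the methyl member, 2.20 Å. At the transition state of the methoxy member, C8-C9 and C3-N7 are about equally far along, and C3-N7 and C8-C9 are about equally far along at the transition state of the methyl member. On where each stands along the path, the transition state of the methoxy member is central, and the transition state of the methyl member is early.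

The step ends in the ring `CC[C@H]1CC=C(OC)CN1C` or the ring `CC[C@@H]1CC=C(C)CN1C`, and the reaction energy in electronic energy between the separate, relaxed molecules of the two sides at ωB97M-V/def2-TZVP//B3LYP-D3(BJ)/def2-SVP in the gas phase for the methyl member, -32.3 kcal/mol, and that for the methoxy member, -32.0 kcal/mol, are about the same.

The atom to read now is C3, beside the changed group. In the calculation, the charge on C3 at the transition state of the methyl member, -0.20 e, is more positive than that at the transition state of the methoxy member, -0.26 e. Which charge on C3 goes with the lower barrier in this pair?

In this pair the lower barrier in electronic energy above the separated molecules at ωB97M-V/def2-TZVP//B3LYP-D3(BJ)/def2-SVP in the gas phase goes with the less negative charge on C3 at the transition state.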